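What sits on or next to the reacting atoms in `c1cc(/[CH:4]=[CH:5]/[CH2:8][O:2][C:7]#[N:3])ccn1>>c1cc([C@H:4]([N:3]=[C:7]=[O:2])[CH:5]=[CH2:8])ccn1`? C4 and C5 are the two carbons of an alkene, drawn trans. C4 carries one hydrogen and a six-membered ring with one ring nitrogen, attached through the ring carbon across from that nitrogen. C5 carries one hydrogen and the methylene carbon C8. C8 bears O2, and O2 bears the cyano group, in which C7 is triple-bonded to N3. The reactant is an allyl cyanate with the heteroaryl ring at the allyl end opposite C8.

Which bonds must change to reach the product? As drawn, N3 stands on C4, and O2 stands on C7 as the oxygen end of an isocyanate. N3-C4 forms and O2-C8 breaks. C8-C5 rises to a double bond, and C5-C4 drops to a single bond. C7-O2 rises to a double bond, and N3-C7, a triple bond in the reactant, is a double bond in the product.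

What does the product hold that the reactant does not? C4 now has four different groups: the heteroaryl ring, N3, a vinyl group and a hydrogen. It is a stereocentre, drawn as one enantiomer. C8 is the terminal methylene of that vinyl group. The heteroaryl ring is drawn the same on both sides.

What do the reacting atoms make at the saddle point? At the transition state, N3, C4, C5, C8, O2 and C7 form a ring of six atoms. Going round it: C4 to C5, C5 to C8, C8 to O2, O2 to C7, C7 to N3, and N3 back to C4 through the bond that forms.

How high is the pass between the two structures?

Energies are electronic, at B3LYP-D3(BJ)/def2-SVP; the barrier is counted from the minimum at the reactant end of the path; each number in a solvent rests on single points at the gas-phase geometries and is set against the gas phase; 0.5 kcal/mol or less counts as about the same. The calculation gives the passage from the allyl cyanate to the isocyanate a barrier of 14.1 kcal/mol in the gas phase. Acetonitrile lowers the barrier by 1.0 kcal/mol in the conductor-like model and lowers it by 1.3 kcal/mol in SMD. Toluene lowers the barrier by 0.5 kcal/mol in the conductor-like model and lowers it by 0.6 kcal/mol in SMD: the first counts as about the same as in the gas phase. Acetonitrile and toluene leave the barrier about where the other does, 0.5 kcal/mol apart, both in the conductor-like model.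

By charge is meant the IAO charge. The labelled atoms are C4 and C5 of the alkene, the methylene carbon C8, and O2, C7 and N3 of the cyanate; at them N3-C4 forms, O2-C8 breaks, C8-C5 and C7-O2 rise to double bonds, C5-C4 drops to a single bond, and N3-C7 goes from a triple bond to a double bond. Signs aside, the labelled atoms bear 0.27 e more charge at the transition state than at the reactant end of the path. Take 100 steps computed alike whose labelled atoms bear over 0.10 e more charge, signs aside, at the transition state: acetonitrile in the conductor-like model lowers the barrier in 64 of them, leaves it about the same in 20 and raises it in 16; this step is among the 64 with the lower barrier; in SMD acetonitrile lowers this step's barrier.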